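`C[C@@H]1[C@@H](C(F)(F)F)[C@:1]2(C)[N:9]=[CH:8][C@H:6]1[N:7]=[N:2]2`

Two bonds have to break: C1-N2 and N7-C6. No new bond forms between atoms that were apart. The rest is change of order. N2-N7 goes from a double bond to a triple bond, and that pair leaves as a molecule of nitrogen. C1-N9 rises to a double bond. C6-C8 rises to a double bond. C8-N9 drops to a single bond.

I draw the reactant, `C[C@H]1[C@H:6]2[CH:8]=[N:9][C@:1](C)([N:2]=[N:7]2)[C@@H]1C(F)(F)F`. C1 carries a methyl group and C6 carries a hydrogen. These two atoms are the bridgeheads, and three bridges join them: N2 and N7, then N9 and C8, then two saturated carbons, one with a methyl group and one with the trifluoromethyl group. The trifluoromethyl carbon is bonded to C1. I take away the nitrogen bridge and a six-membered ring stays, `C[C:1]1=[N:9][CH:8]=[CH:6][C@H](C)[C@H]1C(F)(F)F`, beside `N#N`. I count its atoms: C1, N9, C8, C6 and the two saturated carbons. Six, good.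

Three things are open. How high is the saddle point between these structures? How far does that height differ from level to level? What is the energy of the whole step?

I fix the geometries now. The saddle point and the minima on both sides were optimised at B3LYP-D3(BJ)/def2-SVP. Every other level is a single point on those geometries. I also fix the convention. Barriers are counted from the reactant at its lowest located minimum; unless something else is named they are given in electronic energy, in the gas phase, at B3LYP-D3(BJ)/def2-SVP.

I take the shifts from the geometry's own level, one at a time. I start with the closest name. In electronic energy in the gas phase, the change from B3LYP-D3(BJ)/def2-SVP to B3LYP/6-31G(d)//B3LYP-D3(BJ)/def2-SVP moves the barrier, counted from the reactant at its lowest located minimum, by 0.5 kcal/mol, which counts as about the same. Then I go one level on. In electronic energy in the gas phase, the change from B3LYP-D3(BJ)/def2-SVP to M06-2X/6-311+G(d,p)//B3LYP-D3(BJ)/def2-SVP raises the barrier, counted from the reactant at its lowest located minimum, by 2.3 kcal/mol. I finish with the level that keeps the basis set of the geometry's own level. In electronic energy in the gas phase, the change from B3LYP-D3(BJ)/def2-SVP to ωB97X-D/def2-SVP//B3LYP-D3(BJ)/def2-SVP raises the barrier, counted from the reactant at its lowest located minimum, by 5.0 kcal/mol.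

Those are differences. Now I want the heights themselves, in the same order of levels. With the saddle point and the minima on both sides kept as optimised at B3LYP-D3(BJ)/def2-SVP, the barrier in electronic energy above the reactant at its lowest located minimum in the gas phase comes to 7.1 kcal/mol at B3LYP-D3(BJ)/def2-SVP, 6.6 kcal/mol at B3LYP/6-31G(d), 9.4 kcal/mol at M06-2X/6-311+G(d,p) and 12.0 kcal/mol at ωB97X-D/def2-SVP.

One question is left: what is the energy of the whole step, from the bicyclic reactant to the six-membered ring and the nitrogen molecule? I begin with a reaction energy of -32.2 kcal/mol in electronic energy between the separate, relaxed molecules of the two sides at B3LYP-D3(BJ)/def2-SVP in the gas phase. Beside it I write a reaction energy of -35.7 kcal/mol in electronic energy between the separate, relaxed molecules of the two sides at B3LYP/6-31G(d)//B3LYP-D3(BJ)/def2-SVP in the gas phase. Then comes a reaction energy of -35.0 kcal/mol in electronic energy between the separate, relaxed molecules of the two sides at M06-2X/6-311+G(d,p)//B3LYP-D3(BJ)/def2-SVP in the gas phase. My last entry is a reaction energy of -30.4 kcal/mol in electronic energy between the separate, relaxed molecules of the two sides at ωB97X-D/def2-SVP//B3LYP-D3(BJ)/def2-SVP in the gas phase.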